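I take the bonds in turn, and I read them off `[CH:6](=[CH2:9])CN(c1n(nc[c:8]1)C)C(=O)c1c(O)c2cccc(c2nc1)C(F)(F)F>>c1(O)c(C(=O)N2c3[c:8]([C@@H:6](C2)[CH2:9])cnn3C)cnc2c1cccc2C(F)(F)F`. C6-C8 forms. No bond breaks as drawn. C9-C6 drops to a single bond. Read left to right, the step is a five-membered ring closure by an aryl radical onto an allyl group.

Now the surroundings of the reacting atoms. C8 carries the unpaired electron in the reactant. It belongs to a pyrazole ring with a methyl group on one nitrogen. The ring carbon next to C8 bears the amide nitrogen. That nitrogen holds the allyl group: a methylene, then C6, then C9 at the terminus. The same nitrogen holds a carbonyl group, joined to a quinoline ring with a hydroxy group and a trifluoromethyl group. In the product, C6 is bonded to C8 and the unpaired electron sits on C9, a methylene end.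

I have two questions on geometry. How far apart are C6 and C8 in the transition structure? The computation finds C6-C8 at 2.23 Å at the saddle point. For comparison I note C6-C8 at 1.51 Å in the path's last minimum.

And how much has the double bond changed? I line up three pictures: C9-C6 at 1.32 Å at the start of the path, C9-C6 at 1.35 Å at the saddle point and C9-C6 at 1.48 Å at the product end of the path.

Now I turn to the energies: the zero is the starting minimum, with gas-phase free energy (low modes treated after Grimme, 1 atm and 298 K). The energies and structures were obtained with OrbMol v2 (a neural network potential).

How high is the climb? This step faces a barrier of 7.3 kcal/mol. One initial conformer stands behind the barrier.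

Where does the step finish? I write down a reaction energy of -27.6 kcal/mol between the path's two minima. The potential imitates ωB97M-V in def2-TZVPD.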